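`N#CC[C:8]#[CH:2].C[S:4][OH:3]`

What does it take to form C8-H3 and C2-S4 and to break O3-H3 in this step?

Let us read it from the drawing: `N#CC[C:8]#[CH:2].C[S:4][OH:3]>>C[S@:4](/[CH:2]=[CH:8]/CC#N)=[O:3]`. As drawn, from left to right, this step is a syn addition of a sulfenic acid to an alkyne over five centres, giving the vinyl sulfoxide.

The alkyne is a terminal one: C2 bears its own hydrogen and is triple-bonded to C8, and C8 bears a methylene group that carries the cyano group. In the sulfenic acid, S4 bears a methyl group and O3, and O3 bears H3. What is new in the product lies at these atoms: C2 bears S4 beside its own hydrogen, C8 bears the former H3 beside the methylene group, and C8-C2 is drawn as a double bond, with S4 and H3 on the same side of it. S4 now bears the methyl group, C2 and O3, and the link from sulfur to O3 is drawn double.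

In this class two molecules meet at the saddle point; its barriers here are measured from the separated molecules, at B3LYP-D3(BJ)/def2-SVP, on that level's own geometries and harmonic frequencies, each gas ideal at 1 atm, 298.15 K. Three terms lead from the electronic barrier to the free energy of activation: zero-point energy, thermal enthalpy, and minus the temperature times the entropy, each as a change. The electronic barrier of this step, 7.1 kcal/mol, becomes 18.4 kcal/mol in free energy: the correction amounts to +11.3 kcal/mol. Two molecules become one unit at the saddle point, so free motion turns into vibration: the entropy term alone comes to +12.6 kcal/mol. Over 338 counted steps of the class: a median correction of +10.7 kcal/mol, +9.4 kcal/mol to +12.2 kcal/mol for four in five; this step's correction lies inside that range. With only the electronic barrier of a further step in hand: add 10.7 kcal/mol, keep 1.5 kcal/mol as margin; at least four of five counted steps lay inside. On this step the rule predicts 17.8 kcal/mol, the calculation finds 18.4 kcal/mol, 0.6 kcal/mol away, inside the margin.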